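`C[C:2]1(C)[N:1]=[N:9][C:3](C#N)(C#N)[S:5]1`

C2 bears two methyl groups and is bonded to S5 and N1. C3 bears two cyano groups and is bonded to S5 and N9. N1 and N9 are joined by a double bond, and S5 bridges C2 and C3. The ring has five members. The step as drawn is `C[C:2]1(C)[N:1]=[N:9][C:3](C#N)(C#N)[S:5]1>>C[C:2](C)=[S+:5][C-:3](C#N)C#N.[N:1]#[N:9]`. The step drawn here, read from left to right, is a loss of dinitrogen from a 2,5-dihydro-1,3,4-thiadiazole to a reactive thiocarbonyl ylide, which goes on to a thiirane in the Barton-Kellogg olefination. Two bonds break, C2-N1 and N9-C3, and S5 stays on both carbons.

What can be argued from the drawing alone? The forecaster reasoned that the two methyl groups and the lone pair of S5 should ease positive character at C2. It reasoned that the azo unit and the cyano groups should hold the matching negative charge. The forecaster argued, probably mistakenly, that stretching N9-C3 first would put positive character on a carbon flanked by two cyano groups; those groups favour negative charge, which C3 carries in the drawn ylide. The forecaster expected C2-N1 to lengthen ahead of N9-C3. It pictured a path in two stages, with a flat region from which the second bond would release dinitrogen. The forecaster judged that the transition state should be central on the way. It expected these same groups to lower the barrier.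

Each of these claims needs a number. The level is B3LYP-D3(BJ)/def2-SVP in the gas phase and the energies are given in electronic energy, unless something else is named; a barrier is counted from the minimum at the reactant end of the path. The bond orders are of Wiberg's kind, in the IAO basis.

How long are C2-N1 and N9-C3 on the climb? 25% into the stretch of the path in which the bonds change, the electronic energy at B3LYP-D3(BJ)/def2-SVP in the gas phase stands at 4.9 kcal/mol above the minimum at the reactant end of the path; C2-N1 is 1.49 Å long (bond order 0.91), N9-C3 is 2.03 Å long (0.51).

Where does the transition state lie? The transition state comes at 53% of the stretch of the path in which the bonds change. As for its character, the blind forecast that the transition state would be central holds: the two breaking bonds have made 56% of their change in bond order at the transition state, on average: by that measure (under 40% early, over 60% late) it is central; where it lies on the way, in per cent of the stretch, is another measure.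

Do the two breaking bonds change together, or one after the other? C2-N1 reaches half of its change at 56% of the stretch of the path in which the bonds change, and N9-C3 reaches half of its change at 34% of that stretch. Is one of the two in front at the saddle point? N9-C3 is further along than C2-N1 at the transition state. The sequence: the blind forecast that C2-N1 would change before N9-C3 along the path has the numbers leaning against it: they put N9-C3 ahead, though not by enough on every measure for a firm call.

How high is that saddle point? The calculation gives a barrier in electronic energy above the minimum at the reactant end of the path at ωB97M-V/def2-TZVP//B3LYP-D3(BJ)/def2-SVP in the gas phase that comes to 15.1 kcal/mol. Beside it stands a barrier in electronic energy above the minimum at the reactant end of the path at B3LYP-D3(BJ)/def2-SVP in the gas phase that comes to 9.4 kcal/mol. The blind forecast of 26.0 kcal/mol for the barrier in electronic energy above the minimum at the reactant end of the path at B3LYP-D3(BJ)/def2-SVP in the gas phase lies 16.6 kcal/mol over the calculated value.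

How many stages does the path run in? The blind forecast that the path would run in two stages does not hold: the path runs in one stage.

What is left of C2-N1 and N9-C3 past the saddle point? 74% into the stretch of the path in which the bonds change, the electronic energy at B3LYP-D3(BJ)/def2-SVP in the gas phase stands at 2.8 kcal/mol above the minimum at the reactant end of the path; C2-N1 is 2.15 Å long (bond order 0.19), N9-C3 is 2.49 Å long (0.12). The point at 74% of that stretch is not the path's end: its energy stands 21.1 kcal/mol above the minimum at the product end of the path. The computed step has a reaction energy in electronic energy between the minima at the two ends of the path at B3LYP-D3(BJ)/def2-SVP in the gas phase that comes to -18.3 kcal/mol.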